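Question: for the cycloaddition `Cl[c:7]1o[cH:4][cH:8][cH:6]1.COC(=O)[C:5](Cl)=[CH2:1]>>COC(=O)[C@:5]1(Cl)[C@@:7]2(Cl)O[C@H:4]([CH:8]=[CH:6]2)[CH2:1]1`, how high is the barrier at each level of theory applied to it?

Answer. The bonds change within a ring of six reacting atoms at the saddle point: C7, C6, C8 and C4 of the chlorofuran `Cl[c:7]1[cH:6][cH:8][cH:4]o1`, and C1 and C5 of the chloroacrylate `[CH2:1]=[C:5](Cl)C(=O)OC`. C7 bears a chlorine and is joined to the ring oxygen. C5 bears a chlorine and the ester group, and C1 is a methylene end. Two bonds form, C7-C5 and C4-C1. C7-C6 drops to a single bond, C8-C4 drops to a single bond, and C5-C1 drops to a single bond. C6-C8 rises to a double bond. The product `COC(=O)[C@@:5]1(Cl)[CH2:1][C@H:4]2[CH:8]=[CH:6][C@:7]1(Cl)O2` is a bicycle bridged by the oxygen between C7 and C4. The saddle point is endo, with the ester carbonyl group s-cis to the reacting C5-C1 double bond. Its geometry, and those of the minima on both sides, were optimised at B3LYP-D3(BJ)/def2-SVP in the gas phase; every other level is a single point on these geometries.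

How high is the barrier at the geometry's own level, and what does each other level make of it? As a convention, what follows is electronic energy at B3LYP-D3(BJ)/def2-SVP in the gas phase wherever nothing else is named, with each barrier counted from the separated molecules. The optimised structures yield a 12.4 kcal/mol barrier in electronic energy above the separated molecules at B3LYP-D3(BJ)/def2-SVP in the gas phase, along with a reaction energy of -10.5 kcal/mol in electronic energy between the separate, relaxed molecules of the two sides at B3LYP-D3(BJ)/def2-SVP in the gas phase.

What comes out with the other basis set under the same name? The single points return a 12.0 kcal/mol barrier in electronic energy above the separated molecules at B3LYP-D3(BJ)/6-31G(d)//B3LYP-D3(BJ)/def2-SVP in the gas phase; going from B3LYP-D3(BJ)/def2-SVP to B3LYP-D3(BJ)/6-31G(d)//B3LYP-D3(BJ)/def2-SVP, in electronic energy in the gas phase, moves the barrier, counted from the separated molecules, by 0.3 kcal/mol, which counts as about the same.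

What do the two levels without the D3(BJ) suffix in their names give? One has a 22.9 kcal/mol barrier in electronic energy above the separated molecules at B3LYP/def2-SVP//B3LYP-D3(BJ)/def2-SVP in the gas phase, and going from B3LYP-D3(BJ)/def2-SVP to B3LYP/def2-SVP//B3LYP-D3(BJ)/def2-SVP, in electronic energy in the gas phase, raises the barrier, counted from the separated molecules, by 10.5 kcal/mol. The other has a 22.6 kcal/mol barrier in electronic energy above the separated molecules at B3LYP/6-31G(d)//B3LYP-D3(BJ)/def2-SVP in the gas phase, and going from B3LYP-D3(BJ)/def2-SVP to B3LYP/6-31G(d)//B3LYP-D3(BJ)/def2-SVP, in electronic energy in the gas phase, raises the barrier, counted from the separated molecules, by 10.2 kcal/mol. Their reaction energies come next: the calculation finds a reaction energy of 0.3 kcal/mol in electronic energy between the separate, relaxed molecules of the two sides at B3LYP/def2-SVP//B3LYP-D3(BJ)/def2-SVP in the gas phase and a reaction energy of -1.4 kcal/mol in electronic energy between the separate, relaxed molecules of the two sides at B3LYP/6-31G(d)//B3LYP-D3(BJ)/def2-SVP in the gas phase.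

Two levels remain. For one of them, going from B3LYP-D3(BJ)/def2-SVP to ωB97X-D/def2-SVP//B3LYP-D3(BJ)/def2-SVP, in electronic energy in the gas phase, raises the barrier, counted from the separated molecules, by 4.4 kcal/mol. For the remaining one, going from B3LYP-D3(BJ)/def2-SVP to ωB97M-V/def2-TZVP//B3LYP-D3(BJ)/def2-SVP, in electronic energy in the gas phase, raises the barrier, counted from the separated molecules, by 5.6 kcal/mol.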